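Student: Which bonds have to be made and broken to turn the two molecules on the left into the one on the right in `[CH:2]#[N+:5][CH2-:3].COc1ccccc1[C:6]#[C:1]C>>COc1ccccc1[C:6]1=[C:1](C)[CH:2]=[N:5][CH2:3]1`?

Tutor: Two bonds have to be made, C2-C1 and C3-C6, while C1-C6 drops from a triple to a double bond. The step drawn here, read from left to right, is a 1,3-dipolar cycloaddition of a nitrile ylide to an alkyne. Take the left side one molecule at a time. The ylide, `[CH:2]#[N+:5][CH2-:3]`, is a chain of three heavy atoms with a carbon-nitrogen triple bond at one end. C2 carries one hydrogen, C3 is a methylene end with the formal negative charge, and N5 has the formal positive charge. The alkyne, `C[C:1]#[C:6]c1ccccc1OC`, has two different substituents on its triple bond. C1 bears a methyl group, and C6 bears a benzene ring with a methoxy group ortho to the alkyne. The right side is a single neutral molecule, `COc1ccccc1[C:6]1=[C:1](C)[CH:2]=[N:5][CH2:3]1`, whose ring has five atoms: four carbons and one nitrogen. The pairing of the ends is specific: C2, the end with one hydrogen, bonds to the methyl-bearing C1, and the methylene end C3 bonds to the aryl-bearing C6. Nothing is cut outright, and the carbon-nitrogen triple bond of the ylide is a double bond on the right. Both formal charges of the ylide are gone from the product as drawn.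

Energies, geometries and harmonic frequencies alike come from B3LYP-D3(BJ)/def2-SVP, gas phase; in this class two molecules become one; both reaction energies are taken between the separate, relaxed molecules of the two sides, the reactant side's energy being taken off the product side's. The electronic reaction energy of this step, -90.2 kcal/mol, becomes -84.0 kcal/mol with zero-point energy: the correction amounts to +6.2 kcal/mol. Every vibration keeps some energy even at absolute zero, its zero-point energy; one molecule made from two has more vibrations than the two had together. Leaving the class aside and counting all 22,029 computed steps in which two molecules become one, none larger than 28 non-hydrogen atoms, the correction has a median of +4.5 kcal/mol, and four in five lie between +3.4 kcal/mol and +5.6 kcal/mol; for a step whose class is not counted, that gives: electronic reaction energy plus 4.5 kcal/mol, margin 1.1 kcal/mol. That count is mostly of cycloadditions, though, and a whole class of any kind can lie outside its margin. In this class by itself 296 steps are counted: a median correction of +5.7 kcal/mol, with four in five from +5.4 kcal/mol to +6.4 kcal/mol; the step told here stands inside that range. Knowing the class sharpens the estimate: add 5.7 kcal/mol to the electronic reaction energy of a further step to reach the one with zero-point energy, margin 0.7 kcal/mol, as far as that range reaches from the median; the two margins come from how far the corrections scatter; the error of the level itself is in neither. On this step the coarser rule gives -85.7 kcal/mol against -84.0 kcal/mol computed: 1.7 kcal/mol apart, outside the coarser rule's margin of 1.1 kcal/mol. The class's rule yields -90.2 kcal/mol plus 5.7 kcal/mol, that is -84.5 kcal/mol, and leaves 0.5 kcal/mol to the computed -84.0 kcal/mol: inside the class's margin of 0.7 kcal/mol; here the class's rule comes nearer.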